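The first thought on seeing `O=[S@:4]1[CH2:5][C:8](c2ncco2)=[CH:3][CH2:7][O:2]1>>O=[S:4]=[O:2].c1coc([C:8](=[CH2:5])[CH:3]=[CH2:7])n1` would be that the ring should come apart across its middle and let sulfur dioxide go. The step drawn here, read from left to right, is a retro-hetero-Diels-Alder loss of sulfur dioxide from a sultine to a diene. Read the ring around from the sulfur. S4 bears its extra oxygen and is bonded to C5 on one side and to O2 on the other. C5 is bonded to C8, which carries the oxazolyl group, and C8 is double-bonded to C3. C3 is bonded to C7, and C7 closes the ring on O2. That makes a ring of six members: S4, C5, C8, C3, C7 and O2. Two bonds break, C5-S4 and C7-O2. C5-C8 rises to a double bond, C3-C7 rises to a double bond, O2-S4 rises to a double bond and C8-C3 drops to a single bond, which leaves the diene `C=CC(=C)c1ncco1` beside `O=S=O`.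

The forecaster reasoned that C5-S4 was long and weak and that sulfur would gain oxygen pi-bonding as it left, so that this bond should be stretched a long way at the transition state. The forecaster judged C7-O2 shorter and stronger, and it thought that this bond would stretch less. The forecaster argued that the oxazolyl group on C8 would conjugate with the emerging diene and ease the climb. The forecaster concluded that the transition state would sit in the middle of the path, since the weak bond would be largely broken while the strong one and the diene would be only partly along.

Now to the calculation. Along the path the bonds change in one stage, and at the endo transition state the reacting atoms form a ring of six atoms. Take the sulfur side: the path starts from a C5-S4 distance of 1.85 Å at the reactant end of the path and passes through a C5-S4 distance of 2.21 Å at the transition state. The forecast of 2.45 Å for C5-S4 was 0.24 Å too long. The oxygen side starts from a C7-O2 distance of 1.43 Å at the reactant end of the path and passes through a C7-O2 distance of 2.00 Å at the transition state. The forecast of 1.95 Å for C7-O2 was 0.05 Å too short, which counts as a hit.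

How far have the bonds moved at that point? The bond orders are of Wiberg's kind, in the IAO basis and the charges are IAO charges, at B3LYP-D3(BJ)/def2-SVP. The two breaking bonds stand at a bond order of 0.45 for C5-S4 at the transition state and a bond order of 0.38 for C7-O2. The bond order of C7-O2 at the transition state, 0.38, is smaller than that of C5-S4, 0.45. Along the carbon chain of the new diene the calculation has a bond order of 1.30 for C5-C8 at the transition state and a bond order of 1.45 for C3-C7, with a bond order of 1.38 for C8-C3 between them. The link between the two atoms that leave as sulfur dioxide shows a bond order of 1.10 for O2-S4. On O2 the path shows a charge of -0.56 e on O2 at the reactant end of the path and then a charge of -0.69 e on O2 at the transition state. On S4 there is a charge of 1.25 e on S4 at the reactant end of the path and then a charge of 1.28 e on S4 at the transition state. Measured between the two ends of the path, C5-S4 stands at 50% of its change in bond order, and C7-O2 stands at 61% of its change in bond order. The forecaster's guess that C7-O2 would stretch less than C5-S4 and lag behind it does not hold. The two breaking bonds have made 56% of their change in bond order on average. On the look of the saddle point, the blind forecast that the transition state would be central holds: this is a central transition state.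

Energies come next, and unless something else is named, an energy here is an electronic energy at ωB97M-V/def2-TZVP on geometries from B3LYP-D3(BJ)/def2-SVP in the gas phase, and a barrier is counted from the reactant at its lowest located minimum. Across the step as a whole stands a reaction energy in electronic energy between the separate, relaxed molecules of the two sides at ωB97M-V/def2-TZVP//B3LYP-D3(BJ)/def2-SVP in the gas phase that comes to 12.3 kcal/mol. The climb to the saddle point comes out as a barrier of 26.1 kcal/mol in electronic energy above the reactant at its lowest located minimum at ωB97M-V/def2-TZVP//B3LYP-D3(BJ)/def2-SVP in the gas phase. The blind forecast of 23.0 kcal/mol for the barrier in electronic energy above the reactant at its lowest located minimum at ωB97M-V/def2-TZVP//B3LYP-D3(BJ)/def2-SVP in the gas phase was 3.1 kcal/mol too low.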